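Which bonds have to be made and broken, label by label, in `C[CH2:8][O:7][C:6](C)(O)[NH:1]O>>C[C:6](O)=[O:7].C[CH2:8][NH:1]O`? A carbon-nitrogen bond forms, a carbon-nitrogen bond breaks, a carbon-oxygen bond breaks and a carbon-oxygen single bond becomes a double bond: this step and the other members of its class, steps that start from one molecule, taken from two public data sets and computed anew, share this pattern of bonds. Of a structure only the changing bonds, and which of them have an atom in common, decide on membership; 10 non-hydrogen atoms is the largest member's size.

Start with what you can see in the reactant, `C[CH2:8][O:7][C:6](C)(O)[NH:1]O`, one neutral molecule. What does C6 carry? Four groups: a methyl group, a hydroxyl group, O7 and N1. O7 is the ether-type oxygen that joins C6 to C8, and C8 is the methylene carbon of an ethyl group. N1 carries one hydrogen and a hydroxyl group of its own, and you are looking at a substituted hydroxylamine nitrogen attached to C6. Where does the ethyl group go? C8-O7 breaks and C8-N1 forms, which takes the ethyl group from O7 over to N1 in the same step. And what becomes of C6? N1-C6 breaks, and C6-O7 rises to a double bond. At the saddle point C6, O7, C8 and N1 make up a ring of four atoms. You end with two molecules. One is acetic acid, `C[C:6](=[O:7])O`, where C6 now bears O7 as its carbonyl oxygen. The other is ethylhydroxylamine, `C[CH2:8][NH:1]O`, where N1 now bears the ethyl group.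

Counted from the minimum at the reactant end of the path: electronic energies, gas phase, geometries from B3LYP-D3(BJ)/def2-SVP throughout. Between M06-2X/def2-TZVP and ωB97M-V/def2-TZVP this step's barrier moves by -3.7 kcal/mol: from 65.6 kcal/mol to 61.9 kcal/mol. The class's own record, 128 steps computed alike: a median move of -2.5 kcal/mol, eight of ten from -3.8 kcal/mol to -1.5 kcal/mol: this step lies inside that span. For a next step of this class computed alike, add the class's median to its barrier at M06-2X/def2-TZVP and allow 1.3 kcal/mol either way for the barrier at ωB97M-V/def2-TZVP: it held in eight of ten or more of these steps. Left as it stands, this step's 65.6 kcal/mol at M06-2X/def2-TZVP lies 3.7 kcal/mol from its barrier at ωB97M-V/def2-TZVP; the class's median added gives a sum of 63.1 kcal/mol, 1.2 kcal/mol away: within the allowance. The 128 steps counted include this step.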